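`Fc1ccccc1[C:4]([CH:8]=[C:1]=[O:6])=[O:9].C[C:3]#[CH:2]>>C[c:3]1[o:9][c:4](-c2ccccc2F)[cH:8][c:1](=[O:6])[cH:2]1`

`Fc1ccccc1[C:4]([CH:8]=[C:1]=[O:6])=[O:9].CO[C:3]#[CH:2]>>CO[c:3]1[o:9][c:4](-c2ccccc2F)[cH:8][c:1](=[O:6])[cH:2]1`

The two reactions drawn here belong to one class: read from left to right, each is a [4+2] cycloaddition of an alpha-oxoketene with an alkyne to a 4H-pyran-4-one.

What stays the same in both: the alpha-oxoketene. In its ketene unit, C8 carries one hydrogen and is double-bonded to C1, and C1 is double-bonded to O6. C8 is also bonded to C4, a ketone carbon with its oxygen O9, and C4 holds a phenyl ring with a fluorine ortho to C4. The alkyne core is alike as well: a triple bond C3-C2, with a hydrogen on C2.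

The bond changes are common to both reactions. O9-C3 forms and C1-C2 forms. No bond breaks as drawn. O9-C4 drops to a single bond, C8-C1 drops to a single bond, and C4-C8 rises to a double bond. C3-C2 is triple in the alkyne and double in the product.

The one change between the reactions is the group on C3. The methyl member has a methyl group there. The methoxy member has a methoxy group there, attached through its oxygen. Either way, the group stands directly on a reacting atom, the alkyne carbon that gains the new bond to O9.

The product of each member is a six-membered ring of O9, C3, C2, C1, C8 and C4. In it, C1 is a ring carbonyl carbon bearing O6, C4 carries the fluorophenyl ring, and C3 carries the methyl or methoxy group.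

For either member a barrier is the height above the separated molecules; two barriers that lie 1.0 kcal/mol or less apart count as too close to call; all barriers here are electronic energies in the gas phase; no structure is optimised anew for either level: the geometries are those of B3LYP-D3(BJ)/def2-SVP.

The methyl member's barrier stands at 18.6 kcal/mol and the methoxy member's at 9.3 kcal/mol at B3LYP/def2-SVP; between the two lies a gap of 9.3 kcal/mol, the methoxy member being the lower.

The methyl member comes to a barrier of 13.1 kcal/mol at B3LYP-D3(BJ)/def2-SVP, the methoxy member to one of 3.8 kcal/mol: the two lie 9.3 kcal/mol apart, and the methoxy member has the lower barrier.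

Between B3LYP/def2-SVP and B3LYP-D3(BJ)/def2-SVP the two barriers move by -5.5 kcal/mol (the methyl member) and -5.5 kcal/mol (the methoxy member); the gap, the methoxy member's barrier less the methyl member's, stays at -9.3 kcal/mol: no move, to the tenth.

With 299 pairs of 216 reactions of this class counted, a gap moves by 0.3 kcal/mol in the median where a barrier moves by 5.7 kcal/mol (sizes alone), and by 0.6 kcal/mol or less in eight pairs of ten; of the 177 pairs whose gap is called at B3LYP/def2-SVP, the order is kept at B3LYP-D3(BJ)/def2-SVP by 172, turned round by none and too close to call for 5; the count holds this pair too.

If a further pair of this class is in question, the gap at B3LYP-D3(BJ)/def2-SVP is estimated as the gap at B3LYP/def2-SVP, plus or minus 0.6 kcal/mol in eight cases of ten; against a gap's 0.3 kcal/mol, a barrier's own median move is 5.7 kcal/mol: twice as much or more; these numbers leave aside how near either level comes to the truth.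

This pair's own move of the gap, 0.0 kcal/mol, lies within the 0.6 kcal/mol of eight in ten; and the order stands: the lower barrier is the methoxy member's at B3LYP/def2-SVP and at B3LYP-D3(BJ)/def2-SVP.

How often such an estimate holds was counted on some computed cases of the class; for further cases it may hold less often.

With the geometries unchanged, a better level, ωB97M-V/def2-TZVP, gives barriers of 20.6 kcal/mol for the methyl member and 10.7 kcal/mol for the methoxy member.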